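`COC(=O)C[N+:2](=[CH2:9])[O-:4].C=CC[CH:7]=[CH2:6]`

Exam question: trace this reaction from its two reactants to its ring product, and state how high its barrier lies and where its transition state stands.

The ring in which the bonds change has five atoms, C9, N2 and O4 from one reactant and C6 and C7 from the other. The reaction as drawn is `COC(=O)C[N+:2](=[CH2:9])[O-:4].C=CC[CH:7]=[CH2:6]>>C=CC[C@@H:7]1[O:4][N:2](CC(=O)OC)[CH2:9][CH2:6]1`. As drawn, from left to right, this step is a 1,3-dipolar cycloaddition of a nitrone to an alkene.

One reactant, `COC(=O)C[N+:2](=[CH2:9])[O-:4]`, has a formal positive charge on N2 and a formal negative charge on O4; N2 is double-bonded to the methylene carbon C9 and also holds the side chain with the ester group. The other reactant, `C=CC[CH:7]=[CH2:6]`, has two double bonds; C6 is the terminal carbon of one of them, and C7, its neighbour, bears the allyl group, whose double bond appears unchanged on the product side. The product, `C=CC[C@@H:7]1[O:4][N:2](CC(=O)OC)[CH2:9][CH2:6]1`, carries no formal charges. Its ring has five members: one oxygen, one nitrogen and three carbons. Going round it, O4 is bonded to N2, N2 to C9, C9 to C6, C6 to C7 and C7 back to O4.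

Two bonds form, C9-C6 and O4-C7. As drawn, C9-N2 drops to a single bond and C6-C7 drops to a single bond. The ester side chain stays on N2 and the allyl group on C7 on both sides of the arrow.

Numbers from the calculation enter now: the level is B3LYP-D3(BJ)/def2-SVP in the gas phase, the energies are given in electronic energy and a barrier is counted from the complex of the two partners, unless something else is named, and the bond orders are of Wiberg's kind, in the IAO basis. Along the path the bonds change in one stage.

The pairs of atoms to look at are C9 with C6 and O4 with C7. At 4% of the stretch of the path in which the bonds change, the electronic energy at B3LYP-D3(BJ)/def2-SVP in the gas phase is 3.5 kcal/mol above the complex of the two partners, with C9-C6 at 2.77 Å (bond order 0.06), O4-C7 at 2.56 Å (0.06).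

Where does the transition state lie? 47% of the stretch of the path in which the bonds change lies before the transition state. Judged by how far the bond changes have come at the transition state, 35% on average (under 40% early, over 60% late), the transition state is early; the per cent of the stretch says where it lies on the way, which is another measure.

How high is the barrier? The climb comes out as a 10.6 kcal/mol barrier at B3LYP-D3(BJ)/def2-SVP in the gas phase, in electronic energy, above the complex of the two partners. Beside it stands a 13.9 kcal/mol barrier at ωB97M-V/def2-TZVP//B3LYP-D3(BJ)/def2-SVP in the gas phase, in electronic energy, above the complex of the two partners.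

Then the pairs to look at are again C9 with C6 and O4 with C7. At 77% of the stretch of the path in which the bonds change, the electronic energy at B3LYP-D3(BJ)/def2-SVP in the gas phase is 3.7 kcal/mol below the complex of the two partners, with C9-C6 at 1.76 Å (bond order 0.84), O4-C7 at 1.90 Å (0.65).

At 77% of that stretch the path is not yet at its end: the energy there lies 25.6 kcal/mol above the minimum at the product end of the path. The whole step has a reaction energy of -29.3 kcal/mol at B3LYP-D3(BJ)/def2-SVP in the gas phase, in electronic energy, between the minima at the two ends of the path.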